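Let us begin with what sits on the reacting atoms. On the board we have the ketene `C[CH:3]=[C:4]=O` and the aldehyde `Clc1ccccc1[CH:8]=[O:9]`. C3 bears a methyl group and a hydrogen and is double-bonded to C4, and C4 carries the terminal oxygen. C8 is the aldehyde carbon: it bears a hydrogen and an aromatic ring with a chlorine ortho to the point of attachment, and it is double-bonded to O9.

Now the fork. The first path is `C[CH:3]=[C:4]=O.Clc1ccccc1[CH:8]=[O:9]>>C[C@@H:3]1[C:4](=O)[O:9][C@H:8]1c1ccccc1Cl`, and the second is `C[CH:3]=[C:4]=O.Clc1ccccc1[CH:8]=[O:9]>>C[C@@H:3]1[C:4](=O)[O:9][C@@H:8]1c1ccccc1Cl`. Both make the same new bonds: C3-C8 forms and C4-O9 forms. Along the way C3-C4 drops to a single bond, and C8-O9 drops to a single bond. The product is a four-membered lactone. Where the bonds are the same, the paths go by their names: the trans lactone `C[C@@H:3]1[C:4](=O)[O:9][C@H:8]1c1ccccc1Cl` and the cis lactone `C[C@@H:3]1[C:4](=O)[O:9][C@@H:8]1c1ccccc1Cl`. The two differ in the configuration at C8, with the methyl group on C3 and the aromatic ring on C8 trans in one and cis in the other.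

What would one expect from these structures alone? The forecaster reasoned that the aromatic ring would decide matters at the saddle point. It thought that the approach toward the cis lactone would lay that ring over the ketene carbons in attractive contact. It judged that the chlorine would strengthen that contact. It argued that the approach toward the trans lactone would point the ring outward and lose that contact. The forecaster assumed that the methyl group would be too small to count at that stage. The forecaster expected that the cis lactone path would have the lower barrier.

Our energies follow one convention: barriers are counted from the separated molecules; unless something else is named they are given in electronic energy, in the gas phase, at ωB97M-V/def2-TZVP//B3LYP-D3(BJ)/def2-SVP. Concerning the two paths, the blind forecast that the cis lactone path would have the lower barrier does not hold: the barrier in electronic energy above the separated molecules at ωB97M-V/def2-TZVP//B3LYP-D3(BJ)/def2-SVP in the gas phase on the trans lactone path, 21.6 kcal/mol, and that on the cis lactone path, 22.1 kcal/mol, are about the same.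

Let us now look at each saddle point in turn. The bond orders are of Wiberg's kind, in the IAO basis, at B3LYP-D3(BJ)/def2-SVP. On the trans lactone path the optimised structure has C3-C8 at 2.58 Å and C4-O9 at 1.62 Å at the transition state of the trans lactone path. C4-O9 is further along than C3-C8 at the transition state of the trans lactone path, and the transition state of the trans lactone path is central. We give the cis lactone path the same reading: its optimised structure has C3-C8 at 2.42 Å and C4-O9 at 1.74 Å at the transition state of the cis lactone path. The transition state of the cis lactone path is early.

Now we set the two barriers side by side: the barrier in electronic energy above the separated molecules at ωB97M-V/def2-TZVP//B3LYP-D3(BJ)/def2-SVP in the gas phase of the cis lactone path and that of the trans lactone path lie 0.5 kcal/mol apart, which counts as about the same. The trans lactone path and the cis lactone path lie too close to name a winner.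

What separates the two saddle points, then? We take one bond at a time, beginning with the distances. C3-C8 at the transition state of the trans lactone path, 2.58 Å, is longer than that bond at the transition state of the cis lactone path, 2.42 Å. For the other forming bond, C4-O9 at the transition state of the trans lactone path, 1.62 Å, is shorter than that bond at the transition state of the cis lactone path, 1.74 Å. How far has each bond come? On the carbon-carbon side, the share of its change in bond order that C3-C8 has made at the transition state of the trans lactone path, 24%, and that at the transition state of the cis lactone path, 25%, are about the same. On the carbon-oxygen side, the share of its change in bond order that C4-O9 has made at the transition state of the trans lactone path, 56%, is larger than that at the transition state of the cis lactone path, 45%.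

The two products deserve a glance as well: the reaction energy in electronic energy between the separate, relaxed molecules of the two sides at ωB97M-V/def2-TZVP//B3LYP-D3(BJ)/def2-SVP in the gas phase on the trans lactone path, -34.6 kcal/mol, and that on the cis lactone path, -34.9 kcal/mol, are about the same. We close with the barriers from the method behind the geometries, where the barrier in electronic energy above the separated molecules at B3LYP-D3(BJ)/def2-SVP in the gas phase on the cis lactone path, 17.1 kcal/mol, is higher than that on the trans lactone path, 14.8 kcal/mol.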